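`CCOC(=O)C[N+:6]([B-:8](F)(F)[CH2:1][CH:9]=[CH2:2])=[CH2:5]>>CCOC(=O)C[N:6]([B:8](F)F)[CH2:5][CH2:2][CH:9]=[CH2:1]`

`F[B-:8](F)([CH2:1][CH:9]=[CH2:2])[N+:6](Cc1ccco1)=[CH2:5]>>F[B:8](F)[N:6](Cc1ccco1)[CH2:5][CH2:2][CH:9]=[CH2:1]`

One class holds both reactions shown: taken from left to right as drawn, either one is a transfer of the allyl group from boron to the imine carbon within the adduct of an allylborane with an imine, over a ring of six, giving an aminoborane.

One group is swapped between the two structures: the ethoxycarbonyl member has an ethyl ester where the 2-furyl member has a furan ring, joined through the ring carbon next to its oxygen. Each left-hand side is an adduct with two formal charges. B8 is negative and carries two fluorines and the allyl chain of C1, C9 and C2, while N6 is positive, bonded to B8 and double-bonded to the methylene carbon C5. Each right-hand side is an uncharged aminoborane. B8 has lost the allyl chain, and N6 carries a four-carbon chain running C5, C2, C9, C1, with its double bond at the end between C9 and C1. The bond changes are the same in both reactions. C2-C5 forms and C1-B8 breaks. C9-C1 rises to a double bond, C2-C9 drops to a single bond, and N6-C5 drops to a single bond. In each member, on both sides, the swapped group is attached to a methylene carbon that is bonded to N6. That puts one carbon between the group and N6, an atom whose bonds change.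

Either member's reaction energy is a difference between the reactant and the product, each at its lowest located minimum: right-hand side less left-hand side; lower means more negative or less positive, and a lower member is named only where the two differ by more than 1.0 kcal/mol; the structures of reactants and products were optimised once, at B3LYP-D3(BJ)/def2-SVP, and both levels use them; the reaction energies compared are electronic ones, for the gas phase.

The ethoxycarbonyl member has a reaction energy of -25.0 kcal/mol at B3LYP/def2-SVP, the 2-furyl member one of -26.3 kcal/mol, so that the 2-furyl member lies 1.3 kcal/mol lower.

The ethoxycarbonyl member's reaction energy at B3LYP-D3(BJ)/def2-SVP amounts to -27.5 kcal/mol, the 2-furyl member's to -25.4 kcal/mol: the ethoxycarbonyl member is lower in reaction energy by 2.1 kcal/mol.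

The difference, the 2-furyl member's reaction energy less the ethoxycarbonyl member's, is what a formal exchange would cost or give: the 2-furyl member's reaction forwards together with the ethoxycarbonyl member's backwards.

As the level changes, the ethoxycarbonyl member's reaction energy shifts by -2.5 kcal/mol, the 2-furyl member's by +0.9 kcal/mol; the difference was -1.3 kcal/mol and becomes +2.1 kcal/mol: a change of 3.4 kcal/mol.

For 182 counted pairs from 134 reactions of the class, a pair's difference changes by a median of 0.6 kcal/mol, against 0.6 kcal/mol for a reaction energy alone, both as sizes; in eight pairs out of ten the change is 1.5 kcal/mol or less; 123 pairs can be ranked at B3LYP/def2-SVP, and at B3LYP-D3(BJ)/def2-SVP the ranking is unchanged in 85, reversed in 3 and lost, as too close, in 35; this pair was itself counted for the class.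

For one more pair from the class, the difference at B3LYP-D3(BJ)/def2-SVP can be put equal to the one at B3LYP/def2-SVP, a rule that is off by 1.5 kcal/mol or less eight times out of ten; the lower member stays the lower in 85 of 123 pairs that can be ranked; here the difference is no steadier than a single reaction energy, whose median shift is 0.6 kcal/mol against 0.6 kcal/mol; the 1.5 kcal/mol reflects how the differences scatter, not how accurate either level is.

This pair's own difference changes by 3.4 kcal/mol between the two settings, outside the rule's 1.5 kcal/mol; the ranking is reversed: the 2-furyl member lies lower at B3LYP/def2-SVP, the ethoxycarbonyl member at B3LYP-D3(BJ)/def2-SVP.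

How often such an estimate holds was counted on some computed cases of the class; for further cases it may hold less often.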